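`C[C:6](=[CH2:8])[C:1](F)=[CH2:9].COC(=O)[CH:4]=[O:5]>>COC(=O)[C@H:4]1[CH2:8][C:6](C)=[C:1](F)[CH2:9][O:5]1`

`C[C:6](=[CH2:8])[C:1](F)=[CH2:9].C[CH:4]=[O:5]>>C[C:6]1=[C:1](F)[CH2:9][O:5][C@H:4](C)[CH2:8]1`

The two reactions drawn here belong to one class: read from left to right, each is a hetero-Diels-Alder reaction of a diene with a heterodienophile.

The single change between the two structures is the group on C4 of the aldehyde: a methoxycarbonyl group in the methoxycarbonyl member, a methyl group in the methyl member. That group sits directly on C4, a reacting atom that gains a bond. The heterodienophile is methyl glyoxylate in the methoxycarbonyl member and acetaldehyde in the methyl member, each with its reacting double bond between C4 and O5. The diene is the same molecule in both: a chain of four carbons, C9, C1, C6 and C8, with double bonds C1-C9 and C8-C6, fluorine on C1 and a methyl group on C6. In both reactions two bonds form: C8-C4 and C9-O5. C4-O5, C8-C6 and C1-C9 each drop to a single bond, and C6-C1 rises to a double bond. Each product is a six-membered ring of O5, C4, C8, C6, C1 and C9, a dihydropyran with its ring double bond between C6 and C1. C4 is now a stereocentre that carries one hydrogen and the varied group: an ester group in the methoxycarbonyl member, a second methyl group in the methyl member.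

The two barriers have the same kind of zero: the separated molecules; two barriers that lie 1.0 kcal/mol or less apart count as too close to call; both kinds of energy rest on the geometries computed at B3LYP-D3(BJ)/def2-SVP, and the harmonic frequencies are computed there too; the numbers compared are barriers at B3LYP-D3(BJ)/def2-SVP in the gas phase; a free energy here means 298.15 K and an ideal gas at 1 atm for every molecule; from two separated molecules a barrier in free energy also counts the free motion that is lost when the two move as one at the saddle point, which the electronic energy leaves out. Each member's transition state is the exo one; the endo paths are not compared here. The barriers in electronic energy are 14.3 kcal/mol for the methoxycarbonyl member and 24.2 kcal/mol for the methyl member, a gap of 9.9 kcal/mol with the methoxycarbonyl member as the lower. In free energy one finds a barrier of 28.9 kcal/mol for the methoxycarbonyl member and of 38.3 kcal/mol for the methyl member; between the two lies a gap of 9.4 kcal/mol, the methoxycarbonyl member being the lower. Between electronic energy and free energy the two barriers move by +14.6 kcal/mol (the methoxycarbonyl member) and +14.1 kcal/mol (the methyl member); taken as the methyl member's barrier less the methoxycarbonyl member's, the gap is +9.9 kcal/mol in electronic energy and +9.4 kcal/mol in free energy, a move of 0.5 kcal/mol. For the 509 pairs counted in this class, which 516 reactions make up, by size, the median move is 15.2 kcal/mol for a barrier and 0.4 kcal/mol for a gap, and eight gaps of ten move by 0.7 kcal/mol or less; 357 of the pairs have a gap that is called in electronic energy: in free energy the order is kept in 325 of these, turned round in none and too close to call in 32; this pair is one of those counted. With a further pair of the class in view, take the gap in electronic energy as the estimate of the gap in free energy, usually to within 0.7 kcal/mol; a barrier by itself moves by 15.2 kcal/mol in the median, at least twice as far as a gap (0.4 kcal/mol); how true the harmonic treatment is lies outside these numbers. Worked on this pair: a move of 0.5 kcal/mol, within the allowance of 0.7 kcal/mol; the order of the two holds, with the methoxycarbonyl member the lower in electronic energy as in free energy.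

How often such an estimate holds was counted on some computed cases of the class; for further cases it may hold less often.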